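The bonds to be made in `CO[c:3]1o[cH:8][cH:2][cH:7]1.c1coc(C[CH:6]=[O:4])c1>>CO[C@:3]12O[C@H:8]([CH:2]=[CH:7]1)[O:4][C@@H:6]2Cc1ccco1` are C3-C6 and C8-O4. In `CO[c:3]1[cH:7][cH:2][cH:8]o1`, C3 carries the methoxy group, and C3 and C8 are the two ring carbons bonded to the ring oxygen. In `[O:4]=[CH:6]Cc1ccco1`, C6 and O4 are the carbon and the oxygen of the aldehyde group, and C6 also carries a methylene link to a further ring of five atoms. No bond breaks outright. C3-C7, C2-C8 and C6-O4 each drop to a single bond, while C7-C2 rises to a double bond. In `CO[C@:3]12[CH:7]=[CH:2][C@H:8]([O:4][C@@H:6]1Cc1ccco1)O2`, C3, C7, C2, C8, O4 and C6 make up a new ring of six atoms, and the old ring oxygen now bridges C3 and C8. As drawn, from left to right, this step is a hetero-Diels-Alder reaction of a diene with a heterodienophile.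

The saddle point and the minima on both sides were optimised at B3LYP-D3(BJ)/def2-SVP, in gas phase. At the saddle point the reacting atoms form a ring of six atoms, and the shape is endo. Two further levels, PBE0-D3(BJ)/def2-SVP and ωB97X-D/def2-TZVP, enter as single points on those optimised structures. What does each of them do to the barrier, and in which direction? How high is the barrier at each of the three levels? And where does the product lie relative to the separated reactants at each one?

Energies are given in electronic energy at B3LYP-D3(BJ)/def2-SVP in the gas phase and a barrier is counted from the separated molecules, unless something else is named. Taking the levels one at a time, set against B3LYP-D3(BJ)/def2-SVP, PBE0-D3(BJ)/def2-SVP//B3LYP-D3(BJ)/def2-SVP lowers the barrier, counted from the separated molecules, by 2.9 kcal/mol; both barriers are in electronic energy in the gas phase. Going on to the next level, set against B3LYP-D3(BJ)/def2-SVP, ωB97X-D/def2-TZVP//B3LYP-D3(BJ)/def2-SVP raises the barrier, counted from the separated molecules, by 5.0 kcal/mol; both barriers are in electronic energy in the gas phase.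

The barriers themselves come in the same order. The reacting pair has to pass a 20.6 kcal/mol barrier in electronic energy above the separated molecules at B3LYP-D3(BJ)/def2-SVP in the gas phase. Next in line stands a 17.7 kcal/mol barrier in electronic energy above the separated molecules at PBE0-D3(BJ)/def2-SVP//B3LYP-D3(BJ)/def2-SVP in the gas phase. The remaining level gives a 25.6 kcal/mol barrier in electronic energy above the separated molecules at ωB97X-D/def2-TZVP//B3LYP-D3(BJ)/def2-SVP in the gas phase.

The two sides of the step can also be set against each other. The balance between them comes to a 1.0 kcal/mol reaction energy in electronic energy between the separate, relaxed molecules of the two sides at B3LYP-D3(BJ)/def2-SVP in the gas phase. In the same order of levels, next comes a -6.0 kcal/mol reaction energy in electronic energy between the separate, relaxed molecules of the two sides at PBE0-D3(BJ)/def2-SVP//B3LYP-D3(BJ)/def2-SVP in the gas phase. The sequence closes with a 1.4 kcal/mol reaction energy in electronic energy between the separate, relaxed molecules of the two sides at ωB97X-D/def2-TZVP//B3LYP-D3(BJ)/def2-SVP in the gas phase. Outside that comparison, ωB97M-V/def2-TZVP, which benchmarks usually find more accurate, gives this step a barrier of 22.7 kcal/mol and a reaction energy of -3.5 kcal/mol on the same geometries. In electronic energy the step is therefore downhill, not uphill.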